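Question: for the fragmentation `[CH:7](=[O:9])[CH2:1][CH2:4][OH:8]>>[O+:9]#[C-:7].[CH2:4]=[CH2:1].[OH2:8]`, which bonds change, how does the molecule pass along the path, and how high does the energy go?

The reactant `[O:9]=[CH:7][CH2:1][CH2:4][OH:8]` is a chain of three carbons. At one end stands the formyl carbon C7, which carries the hydrogen H7 and the carbonyl oxygen O9. C7 is joined to the methylene carbon C1, C1 to the methylene carbon C4, and C4 carries the hydroxyl oxygen O8. The products are `[C-:7]#[O+:9]`, `[CH2:4]=[CH2:1]` and `[OH2:8]`. One bond forms, O8-H7. Three bonds break: C7-H7, O8-C4 and C1-C7. The bond C4-C1 rises to a double bond, and C7-O9 rises to a triple bond. At the saddle point the atoms H7, C7, C1, C4 and O8 make up a ring of five, and O9 stands outside it.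

From the structures alone a forecaster reasoned as follows. The forecaster judged that the formyl hydrogen is strongly bound and that the hydroxyl oxygen takes it up reluctantly. It reasoned that a hydroxyl group would leave a saturated carbon only once its oxygen is taking on the hydrogen. The hydrogen transfer was therefore expected to come ahead of the carbon-oxygen cleavage, and the cleavage was expected to make up a second stage of the path. The forecaster argued that several strong bonds are given up for few new ones, so that the fragments should lie above the reactant in energy. It concluded that the transition state should be late and that the barrier should be very high.

Two conventions are needed for the walk along the path. On the energies, what follows is electronic energy at B3LYP-D3(BJ)/def2-SVP in the gas phase wherever nothing else is named, with each barrier counted from the minimum at the reactant end of the path. On the bonds, bond orders are Wiberg bond orders in the IAO basis.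

Look at the ring atoms near the reactant end, and at how close H7 stands to O8: 3% into the stretch of the path in which the bonds change, the electronic energy at B3LYP-D3(BJ)/def2-SVP in the gas phase stands at 28.7 kcal/mol above the minimum at the reactant end of the path; O8-H7 is 1.81 Å long (bond order 0.04), C7-H7 is 1.11 Å long (0.87), O8-C4 is 1.65 Å long (0.90), C1-C7 is 1.67 Å long (0.91).

Where does the top of the path lie? The transition state comes at 34% of the stretch of the path in which the bonds change. For the four bonds to watch there, 34% into the stretch of the path in which the bonds change, the electronic energy at B3LYP-D3(BJ)/def2-SVP in the gas phase stands at 69.5 kcal/mol above the minimum at the reactant end of the path; O8-H7 is 1.20 Å long (bond order 0.44), C7-H7 is 1.40 Å long (0.47), O8-C4 is 1.89 Å long (0.49), C1-C7 is 1.91 Å long (0.56). The hydrogen is the atom that sits between two partners, and at the transition state, O8-H7 and C7-H7 are about equally far along. On the position of the saddle point, the blind forecast that the transition state would be late does not hold: judged by how far the bond changes have come, the transition state is central.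

How high is this top? The path has a barrier in electronic energy above the minimum at the reactant end of the path at B3LYP-D3(BJ)/def2-SVP in the gas phase that comes to 69.5 kcal/mol. A single-point energy on the same geometry leads to a barrier in electronic energy above the minimum at the reactant end of the path at ωB97M-V/def2-TZVP//B3LYP-D3(BJ)/def2-SVP in the gas phase that comes to 73.7 kcal/mol. The blind forecast of 64.0 kcal/mol for the barrier in electronic energy above the minimum at the reactant end of the path at B3LYP-D3(BJ)/def2-SVP in the gas phase came out 5.5 kcal/mol too low.

Now the sequence of the bond changes. At the formyl carbon, along the path C7-H7 and C1-C7 change together. As to hydrogen transfer against carbon-oxygen cleavage, the blind forecast that C7-H7 would change before O8-C4 along the path stays open: the calculation does not settle it. The forecast that the path would run in two stages does not hold: the path runs in one stage.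

What remains is to see how the three fragments stand to one another on the product side. The things to look at are the separations of C4 from O8 and of C1 from C7, and the bond that holds H7 to its new oxygen: 76% into the stretch of the path in which the bonds change, the electronic energy at B3LYP-D3(BJ)/def2-SVP in the gas phase stands at 41.8 kcal/mol above the minimum at the reactant end of the path; O8-H7 is 0.98 Å long (bond order 0.77), C7-H7 is 1.80 Å long (0.13), O8-C4 is 2.26 Å long (0.08), C1-C7 is 2.29 Å long (0.15).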